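`CO[C:3]([O:1][C@H:2](c1cccc(F)c1)[CH:7]=[CH2:4])=[CH2:6]`

What is the barrier of this step, and how does its number vary with the kind of energy and the level of theory? The ring in which the bonds change has six atoms, C6, C3, O1, C2, C7 and C4, and the step as drawn is `CO[C:3]([O:1][C@H:2](c1cccc(F)c1)[CH:7]=[CH2:4])=[CH2:6]>>CO[C:3](=[O:1])[CH2:6][CH2:4]/[CH:7]=[CH:2]\c1cccc(F)c1`. In the reactant C6 is doubly bonded to C3, and C3 carries the methoxy group and O1. O1 is joined to C2, which bears the fluorophenyl ring and C7, and C7 is doubly bonded to C4. C6 and C4 are the two ends of this chain: C6-C4 forms, and O1-C2 breaks. C3-O1 rises to a double bond and C2-C7 rises to a double bond. C6-C3 drops to a single bond and C7-C4 drops to a single bond. At the saddle point the six atoms lie roughly as in the chair form of cyclohexane. The step drawn here, read from left to right, is a Claisen-type [3,3]-sigmatropic rearrangement of an allyl vinyl or allyl aryl ether, sulfide or amine.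

How high is the climb over this saddle point? Does its number stay the same from one kind of energy to the next? And what becomes of it on the same geometries at other levels?

Any answer needs a stated convention: energies are given in electronic energy at ωB97M-V/def2-TZVP//B3LYP-D3(BJ)/def2-SVP in the gas phase and a barrier is counted from the reactant at its lowest located minimum, unless something else is named. Bare electronic energy comes first, and the calculation finds a barrier that comes to 26.5 kcal/mol above the reactant at its lowest located minimum, in electronic energy at ωB97M-V/def2-TZVP//B3LYP-D3(BJ)/def2-SVP in the gas phase. The next kind of energy brings in the zero-point term, and the step then has a barrier that comes to 25.3 kcal/mol above the reactant at its lowest located minimum, in electronic energy with zero-point energy at ωB97M-V/def2-TZVP//B3LYP-D3(BJ)/def2-SVP in the gas phase. Enthalpy is the kind after that, with a barrier that comes to 25.0 kcal/mol above the reactant at its lowest located minimum, in enthalpy at ωB97M-V/def2-TZVP//B3LYP-D3(BJ)/def2-SVP in the gas phase. Free energy in the harmonic treatment gives a barrier that comes to 26.6 kcal/mol above the reactant at its lowest located minimum, in free energy (harmonic, 1 atm) at ωB97M-V/def2-TZVP//B3LYP-D3(BJ)/def2-SVP in the gas phase.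

The treatment of low modes after Grimme gives each vibration an entropy between that of a harmonic oscillator and that of a free rotor, closer to the rotor the softer the vibration, and it leaves zero-point energy and enthalpy harmonic. With that treatment the step has a barrier that comes to 26.0 kcal/mol above the reactant at its lowest located minimum, in free energy (low modes after Grimme, 1 atm) at ωB97M-V/def2-TZVP//B3LYP-D3(BJ)/def2-SVP in the gas phase.

The standard state comes last among the kinds of energy. In the harmonic treatment the step now shows a barrier that comes to 26.6 kcal/mol above the reactant at its lowest located minimum, in free energy (harmonic, 1 M) at ωB97M-V/def2-TZVP//B3LYP-D3(BJ)/def2-SVP in the gas phase. With the low modes after Grimme it shows a barrier that comes to 26.0 kcal/mol above the reactant at its lowest located minimum, in free energy (low modes after Grimme, 1 M) at ωB97M-V/def2-TZVP//B3LYP-D3(BJ)/def2-SVP in the gas phase.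

Now the level of theory, with the geometries held in place. Here, level after level on the same structures (the saddle point and the minima on both sides, from B3LYP-D3(BJ)/def2-SVP), the barrier in electronic energy above the reactant at its lowest located minimum in the gas phase reads 19.9 kcal/mol at B3LYP-D3(BJ)/def2-SVP, 26.2 kcal/mol at M06-2X/6-311+G(d,p), 23.1 kcal/mol at PBE0-D3(BJ)/def2-SVP and 26.5 kcal/mol at ωB97M-V/def2-TZVP. Each of two levels can also be placed against the level of the geometry. Set against B3LYP-D3(BJ)/def2-SVP, M06-2X/6-311+G(d,p)//B3LYP-D3(BJ)/def2-SVP raises the barrier, counted from the reactant at its lowest located minimum, by 6.3 kcal/mol; both barriers are in electronic energy in the gas phase. In the same way, set against B3LYP-D3(BJ)/def2-SVP, PBE0-D3(BJ)/def2-SVP//B3LYP-D3(BJ)/def2-SVP raises the barrier, counted from the reactant at its lowest located minimum, by 3.2 kcal/mol; both barriers are in electronic energy in the gas phase.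

Past the saddle point the step ends in `COC(=O)CC/C=C\c1cccc(F)c1`. The step has a reaction energy of -45.8 kcal/mol between the minima at the two ends of the path, in electronic energy at B3LYP-D3(BJ)/def2-SVP in the gas phase. It also has a reaction energy of -45.2 kcal/mol between the minima at the two ends of the path, in electronic energy at ωB97M-V/def2-TZVP//B3LYP-D3(BJ)/def2-SVP in the gas phase.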